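Bonds to make and break, starting from `Cl[C:7]#[N+:8][N-:6]c1ccccc1.O=[N+]([O-])[CH:9]=[CH2:1]>>O=[N+]([O-])[C@H:9]1[C:7](Cl)=[N:8][N:6](c2ccccc2)[CH2:1]1`. Two bonds form: C7-C9 and N6-C1. No bond breaks outright, and no atom leaves either molecule. As drawn, from left to right, this step is a 1,3-dipolar cycloaddition of a nitrile imine to an alkene.

The left-hand molecule is a chain of three atoms, C7, N8 and N6, with a triple bond between C7 and N8, a formal plus on N8 and a formal minus on N6. C7 carries a chlorine atom and N6 carries a phenyl ring, one substituent on each end of the chain. The partner is nitroethene, a two-carbon alkene: C9 bears the nitro group and one hydrogen, and C1 is a methylene end with two hydrogens.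

The ends of the chain can pair with the ends of the alkene in two ways. The way drawn here joins the chlorine-bearing C7 to the nitro-bearing C9, and the phenyl-bearing N6 to the methylene carbon C1. C7-N8 drops from a triple to a double bond. C9-C1 drops to a single bond.

The product is a five-membered ring of C7, N8, N6, C1 and C9, and the formal charges of the chain are gone from it. C7 now bears the ring double bond to N8 along with its chlorine, C1 is a ring methylene, and C9, with its nitro group and one hydrogen, is a stereocentre, drawn as a single enantiomer.

Counted from the complex of the two partners: electronic energies, gas phase, geometries from B3LYP-D3(BJ)/def2-SVP throughout. Counted from the separated molecules this step's barrier at M06-2X/def2-TZVP is 0.8 kcal/mol: the two first bind to a complex 5.6 kcal/mol below them, and it is from that complex that the climb to the saddle point starts; so the barriers here count from it. -1.2 kcal/mol: by so much this step's barrier moves from M06-2X/def2-TZVP, 6.4 kcal/mol, to ωB97M-V/def2-TZVP, 5.2 kcal/mol. Over 285 steps of the class, computed alike, that change has a median of -1.0 kcal/mol; its middle eight tenths run from -1.4 kcal/mol to -0.5 kcal/mol: this step lies inside that span. Add the class's median to a barrier at M06-2X/def2-TZVP: in eight of ten or more of these steps the sum lay within 0.5 kcal/mol of the barrier at ωB97M-V/def2-TZVP; on a next step of the class allow for as much. For this step the sum is 5.4 kcal/mol and the barrier at ωB97M-V/def2-TZVP 5.2 kcal/mol: 0.2 kcal/mol apart, within the allowance; without the median added the miss is 1.2 kcal/mol; this step is itself among the 285 steps counted.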